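Which bonds change when this cyclobutene with a furan ring on it opens, and how high is the barrier?

Let us begin with what sits on the reacting atoms in `c1coc([C:6]2=[CH:8][CH2:2][CH2:4]2)c1>>c1coc([C:6]([CH:8]=[CH2:2])=[CH2:4])c1`: a furan ring stands on C6, and the other three reacting carbons carry hydrogen alone. The step drawn here, read from left to right, is an electrocyclic ring opening of a cyclobutene.

Take the reactant piece by piece. Its four-membered ring runs C6, C8, C2, C4 and back to C6. C6 and C8 are the two alkene carbons, joined by the ring's double bond. C8 carries one hydrogen. C2 and C4 are methylene carbons with two hydrogens each, and the single bond C4-C2 between them touches neither alkene carbon. C4 is also bonded to C6, and C2 to C8. The furan ring holds five atoms, one oxygen and four carbons, and it is attached to C6 through the carbon next to its oxygen. The three other furan carbons carry one hydrogen each.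

Now the changes. Every one of the four bonds of the cyclobutene ring is involved. C4-C2 breaks. C4-C6 rises to a double bond. C8-C2 rises to a double bond. C6-C8 drops to a single bond. No pair of atoms that was unbonded in the reactant becomes bonded, and no hydrogen changes its carbon, so reactant and product are isomers. None of the bonds inside the furan ring changes.

The product is an open-chain diene: C4 and C2 are now methylene ends, each with one double bond, C8 keeps its hydrogen, and C6 keeps the furan ring.

Both barriers count from the reactant at its lowest located minimum, at B3LYP-D3(BJ)/def2-SVP in the gas phase, with geometries and harmonic frequencies of that level; in this class one molecule passes through the saddle point. Added here is the change in zero-point energy, the energy that a molecule's vibrations keep even at absolute zero. In electronic energy 35.8 kcal/mol, with zero-point energy 34.0 kcal/mol: this reaction's correction comes to -1.8 kcal/mol. 208 reactions counted for the class: a median correction of -1.8 kcal/mol, four in five between -2.1 kcal/mol and -1.6 kcal/mol. Among these reactions a correction of -1.8 kcal/mol brought the electronic barrier to the one with zero-point energy, within a margin of 0.3 kcal/mol, in at least four cases in five. Here: 35.8 kcal/mol less 1.8 kcal/mol leaves 34.0 kcal/mol, against 34.0 kcal/mol computed: 0.0 kcal/mol apart, inside the margin.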